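`c1ccc([C:1](/[CH:6]=[CH:9]\[CH:3]=[CH2:2])=[CH2:7])nc1>>c1ccc([C:1]2=[CH:6][CH:9]=[CH:3][CH2:2][CH2:7]2)nc1`

`c1ccc(O[C:1](/[CH:6]=[CH:9]\[CH:3]=[CH2:2])=[CH2:7])cc1>>c1ccc(O[C:1]2=[CH:6][CH:9]=[CH:3][CH2:2][CH2:7]2)cc1`

The two reactions shown share their class: either one, taken from left to right as drawn, is a 6 pi electrocyclic ring closure.

The 2-pyridyl member and the phenoxy member share one carbon frame and one set of bond changes. On the left-hand side of each reaction stands an open chain of six carbon atoms in the sequence C7, C1, C6, C9, C3, C2, with three double bonds in the chain and methylene ends at C7 and C2. On the right-hand side of each stands a six-membered carbon ring made of these same six atoms, with two double bonds in the ring. The new bond is C2-C7, which joins the two methylene ends and closes the ring. C1-C7, C6-C9 and C2-C3 each drop to a single bond, and C6-C1 and C3-C9 each rise to a double bond. The one changed group is the substituent on C1. In the 2-pyridyl member, a pyridine ring is attached to C1 through the ring carbon next to its nitrogen. In the phenoxy member, an oxygen atom links C1 to a phenyl ring. On both sides of each reaction, the group stands directly on C1, an atom whose bonds change, and C1 is bonded to C7, one end of the new bond.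

The four reaction energies are electronic energies, computed at B3LYP-D3(BJ)/def2-SVP; for both members the reaction energy is taken between the reactant and the product, each at its lowest located minimum, right-hand side less left-hand side; structures are not part of the comparison: reactants and products are the gas-phase ones in both media; a difference of 1.0 kcal/mol or less is too close to call; above that, the lower reaction energy is the more negative or less positive one. The reaction energies in the gas phase are -23.5 kcal/mol (the 2-pyridyl member) and -19.0 kcal/mol (the phenoxy member), so that the 2-pyridyl member lies 4.5 kcal/mol lower. In a conductor-like polarizable continuum model of toluene the 2-pyridyl member shows a reaction energy of -23.2 kcal/mol, the phenoxy member one of -18.9 kcal/mol, so that the 2-pyridyl member lies 4.3 kcal/mol lower. The difference, the phenoxy member's reaction energy less the 2-pyridyl member's, is what a formal exchange would cost or give: the phenoxy member's reaction forwards together with the 2-pyridyl member's backwards. The shifts from the gas phase to the conductor-like model of toluene are +0.3 kcal/mol (the 2-pyridyl member) and +0.1 kcal/mol (the phenoxy member); with its sign, the difference is +4.5 kcal/mol before and +4.3 kcal/mol after the change, 0.2 kcal/mol apart. From 88 reactions of this class 108 pairs were formed and counted: 0.1 kcal/mol is the median size of a difference's change, 0.2 kcal/mol that of a reaction energy's shift; in eight pairs out of ten the change is 0.3 kcal/mol or less; ranking is possible in the gas phase for 81 pairs: in the conductor-like model of toluene the ranking comes out the same in 77, opposite in none, too close to call in 4; this pair was itself counted. If a further pair from the class is to be judged, take the difference as it stands in the gas phase and use that value in the conductor-like model of toluene: eight pairs out of ten stay within 0.3 kcal/mol; the ranking is kept in 77 of 81 ranked pairs; the 0.1 kcal/mol of a difference compares with 0.2 kcal/mol for a reaction energy on its own: at least double; the counts compare one setting with the other and give no verdict on the continuum model. Held against that rule, this pair's difference changes by 0.2 kcal/mol, within the rule's 0.3 kcal/mol; in the gas phase as in the conductor-like model of toluene, the lower reaction energy belongs to the 2-pyridyl member.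

How often such an estimate holds was counted on some computed cases of the class; for further cases it may hold less often.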